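`CO[C:3]1=[CH:2][C@@H:1](C)[O:6][C:5](=O)[CH2:7]1`

The bonds to be made and broken in this step, C7-C5, C1-O6, C7-C3, C2-C1, O6-C5 and C3-C2, all lie between the labelled atoms of the reaction `CO[C:3]1=[CH:2][C@@H:1](C)[O:6][C:5](=O)[CH2:7]1>>CO[C:3](/[CH:2]=[CH:1]/C)=[CH2:7].O=[C:5]=[O:6]`.

As drawn, from left to right, this step is a retro-hetero-Diels-Alder loss of carbon dioxide from a 3,6-dihydro-2-pyranone to a diene.

The reactant is a six-membered ring of five carbon atoms and one oxygen atom, closed in the sequence C1, C2, C3, C7, C5, O6. C5 is the carbonyl carbon of the cyclic ester: it bears an exocyclic oxygen and is bonded to the ring oxygen O6 and to C7. C7 is a methylene carbon that links C5 to C3. C3 carries a methoxy group and is joined to C2 by the one carbon-carbon double bond of the ring. C2 bears one hydrogen. C1 bears a methyl group and one hydrogen, is bonded to C2 and O6, and is the sole stereocentre of the molecule.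

The ring is opened at two places: C7-C5 breaks, between the methylene carbon and the carbonyl carbon, and C1-O6 breaks, between the methyl-bearing carbon and the ring oxygen. The four carbon atoms C7, C3, C2 and C1 stay in one chain, and C5 and O6 leave as one fragment with the carbonyl oxygen. C7-C3 rises to a double bond, C2-C1 rises to a double bond and O6-C5 rises to a double bond, while C3-C2 drops to a single bond. What is new is the open-chain diene `[CH2:7]=[C:3](/[CH:2]=[CH:1]/C)OC`, with a methylene end at C7, the methoxy group on C3 and a trans double bond to the methyl-bearing C1, and carbon dioxide, in which C5 bears two double bonds to oxygen.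

Barriers from the reactant at its lowest located minimum, in electronic energy, in the gas phase, on geometries optimised at B3LYP-D3(BJ)/def2-SVP. Between B3LYP-D3(BJ)/def2-SVP and ωB97M-V/def2-TZVP this step's barrier moves by +4.3 kcal/mol: from 29.4 kcal/mol to 33.7 kcal/mol. Eight of ten of the 476 steps of its class computed alike show a move between +4.9 kcal/mol and +7.3 kcal/mol, with a median of +5.8 kcal/mol: this step lies under the lower end of that span. Add the class's median to a barrier at B3LYP-D3(BJ)/def2-SVP: in eight of ten or more of these steps the sum lay within 1.5 kcal/mol of the barrier at ωB97M-V/def2-TZVP; on a next step of the class allow for as much. This step's own sum, 35.2 kcal/mol, misses its barrier at ωB97M-V/def2-TZVP by 1.5 kcal/mol: within the allowance.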